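Take the drawing at its reacting atoms, `COC(=O)c1ccc([C@@H:8]2[CH:3]=[CH:7][CH2:1][S@@:5](=O)[O:4]2)cc1>>COC(=O)c1ccc(/[CH:8]=[CH:3]\[CH:7]=[CH2:1])cc1.O=[S:5]=[O:4]`: C8 bears one hydrogen and a benzene ring with a methyl ester para to the point of attachment, C1 is a methylene, and S5 bears an oxygen outside the ring besides O4.

The step drawn here, read from left to right, is a retro-hetero-Diels-Alder loss of sulfur dioxide from a sultine to a diene.

The left side is one molecule, `COC(=O)c1ccc([C@@H:8]2[CH:3]=[CH:7][CH2:1][S@@:5](=O)[O:4]2)cc1`, built on a six-membered ring of C8, C3, C7, C1, S5 and O4. In that ring C8 is bonded to O4, O4 to S5 and S5 to C1, and the one carbon-carbon double bond lies between C3 and C7. C8 and S5 are both drawn as stereocentres, each with a set configuration.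

The right side is two separate molecules. One is the open-chain diene `[CH2:1]=[CH:7]/[CH:3]=[CH:8]\c1ccc(C(=O)OC)cc1`, a run of four carbons from C8 through C3 and C7 to C1, where C1 is the terminal carbon. The other is sulfur dioxide, `O=[S:5]=[O:4]`, in which S5 holds O4 and the second oxygen, each by a double bond. Neither C8 nor S5 is a stereocentre on this side.

Two bonds are gone on the product side: C1-S5 breaks and C8-O4 breaks. In the chain, C1-C7 rises to a double bond, C3-C8 rises to a double bond, and C7-C3 drops to a single bond. In the small molecule, O4-S5 rises to a double bond. The new double bond between C3 and C8 is drawn cis, with the benzene ring on C8 and C7 on C3 lying on one side of it.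

Each reaction energy is taken between the separate, relaxed molecules of the two sides; the energies are electronic, in the gas phase; one set of geometries, optimised at B3LYP-D3(BJ)/def2-SVP, serves both levels.

At B3LYP-D3(BJ)/def2-SVP this step's reaction energy is 12.1 kcal/mol; at ωB97M-V/def2-TZVP it is 8.3 kcal/mol; that is a shift of -3.8 kcal/mol.

In this class, with 326 steps counted, shifts run from -6.9 kcal/mol to -4.1 kcal/mol in eight cases of ten, with a median of -5.8 kcal/mol; this step is among those counted and lies over that span.

Given a further step of the class, take 5.8 kcal/mol off the value at B3LYP-D3(BJ)/def2-SVP, and the result estimates its reaction energy at ωB97M-V/def2-TZVP, give or take 1.7 kcal/mol, as far as that span reaches from the median; the margin is on the shift between the two levels alone, not on how accurate either level is.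

For this step the rule yields 12.1 kcal/mol less 5.8 kcal/mol, that is 6.3 kcal/mol, against 8.3 kcal/mol at ωB97M-V/def2-TZVP; the difference, 2.0 kcal/mol, is outside the margin.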